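`C[C:1]#[C:7]C.Fc1c(F)c(F)c([S:3][OH:6])c(F)c1F>>C/[CH:1]=[C:7](\C)[S@:3](c1c(F)c(F)c(F)c(F)c1F)=[O:6]`

`C[C:1]#[C:7]C.COC(OC)[S:3][OH:6]>>COC(OC)[S@@:3](/[C:7](C)=[CH:1]/C)=[O:6]`

As drawn, from left to right, either reaction is a syn addition of a sulfenic acid to an alkyne over five centres, giving the vinyl sulfoxide.

The two reactions differ at one position, the group bonded to S3. The pentafluorophenyl member has a benzene ring joined to S3 through one ring carbon, with fluorine on each of the other five ring carbons. The dimethoxymethyl member has a saturated carbon joined to S3, and this carbon bears one hydrogen and two methoxy groups. The rest of the drawing is common to the two members. One reactant in each is the alkyne, a chain of four carbons with the triple bond C1-C7 and one methyl group on each of C1 and C7. The other reactant is the sulfenic acid, in which S3 is bonded to the varied group and to O6, and O6 carries H6. In both members, C1-H6 and C7-S3 form and O6-H6 breaks. C1-C7 is drawn as a triple bond in the alkyne and as a double bond in the product. The varied group therefore stands directly on S3, an atom that gains a bond, and the bond joining it to S3 neither forms nor breaks. Each product is a vinyl sulfoxide: S3 carries O6, drawn doubly bonded, along with the varied group and C7, and the alkene has one methyl group at each end.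

The geometries come from B3LYP-D3(BJ)/def2-SVP for both levels; which barrier is the lower is said only for gaps over 1.0 kcal/mol; the barriers are given in electronic energy, in the gas phase; either member's barrier starts from the separated molecules. The barriers at B3LYP-D3(BJ)/def2-SVP are 12.9 kcal/mol for the pentafluorophenyl member and 10.2 kcal/mol for the dimethoxymethyl member, a gap of 2.7 kcal/mol with the dimethoxymethyl member as the lower. At ωB97M-V/def2-TZVP the calculation gives 19.2 kcal/mol for the pentafluorophenyl member and 16.6 kcal/mol for the dimethoxymethyl member: the dimethoxymethyl member has the lower barrier, by 2.6 kcal/mol. Between B3LYP-D3(BJ)/def2-SVP and ωB97M-V/def2-TZVP the two barriers move by +6.3 kcal/mol (the pentafluorophenyl member) and +6.4 kcal/mol (the dimethoxymethyl member); with its sign, as the dimethoxymethyl member's barrier less the pentafluorophenyl member's, the gap reads -2.7 kcal/mol and then -2.6 kcal/mol: a move of 0.1 kcal/mol. Over 274 counted pairs, made of 197 reactions of this class, a gap moves by 0.3 kcal/mol in the median where a barrier moves by 6.2 kcal/mol (sizes alone), and by 0.8 kcal/mol or less in eight pairs of ten; among the 119 pairs with a called gap at B3LYP-D3(BJ)/def2-SVP the order is the same at ωB97M-V/def2-TZVP for 107, the other way round for none and too close to call for 12; this pair is one of those counted. Turning to a further pair of the class, take the gap at B3LYP-D3(BJ)/def2-SVP as the estimate of the gap at ωB97M-V/def2-TZVP, usually to within 0.8 kcal/mol; a single barrier is another matter: its median move, 6.2 kcal/mol, is at least twice the gap's, 0.3 kcal/mol; none of these numbers says how accurate either level is. Here the gap moves by 0.1 kcal/mol, which is within the allowance of 0.8 kcal/mol; the pair's order holds: the dimethoxymethyl member has the lower barrier at B3LYP-D3(BJ)/def2-SVP and at ωB97M-V/def2-TZVP.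

How often such an estimate holds was counted on some computed cases of the class; for further cases it may hold less often.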